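In `CC[C:3](=[O:9])/[CH:2]=[CH:8]\[O:1][Si:4](C)(C)C` the carbonyl carbon C3 carries an ethyl group and is doubly bonded to O9, and its other neighbour is C2, which bears one hydrogen. C2 is doubly bonded to C8, C8 bears one hydrogen as well, and O1 on C8 links the chain to Si4, the silicon of a trimethylsilyl group. C3 is thus a ketone carbon, and O1 is the oxygen of a silyl enol ether. The double bond between C2 and C8 is drawn cis: C3 and O1 lie on one side of it. Read along the chain from O9 to O1, the path passes three carbons, C3, C2 and C8, and its four links alternate double, single, double, single. The product is `CC/[C:3]([O:9][Si:4](C)(C)C)=[CH:2]/[CH:8]=[O:1]`. In this structure Si4 is bonded to O9, C3 carries its ethyl group, and C8 with its hydrogen and O1 forms an aldehyde group. No atom has left or joined, so reactant and product are isomers. Si4 has four bonds in both structures as drawn, three to methyl carbons and one to an oxygen, and neither structure bears a formal charge. Each of the four links of the chain changes its order, so the pattern read from O9 becomes single, double, single, double. The ketone end becomes a silyl enol ether, and the silyl enol ether end becomes an aldehyde. The two ends of the chain differ in one respect: C3 bears the ethyl group where C8 bears a hydrogen. How high is the barrier to this transfer of silicon from one oxygen to the other?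

Energies are electronic, at B3LYP-D3(BJ)/def2-SVP; the barrier is counted from the minimum at the reactant end of the path; each number in a solvent rests on single points at the gas-phase geometries and is set against the gas phase; 0.5 kcal/mol or less counts as about the same. The calculation gives this transfer a barrier of 10.2 kcal/mol in the gas phase. With the conductor-like model, acetonitrile raises the barrier by 0.1 kcal/mol; toluene raises it by 0.1 kcal/mol: both count as about the same as in the gas phase. With SMD, acetonitrile lowers the barrier by 0.2 kcal/mol; toluene lowers it by 0.1 kcal/mol: both count as about the same as in the gas phase. Which of the two continuum models is used, the conductor-like one or SMD, moves the barrier by no more than 0.5 kcal/mol for either solvent. Charges are IAO charges. The labelled atoms are, as drawn, the silicon Si4, the oxygens O1 and O9 and the carbons C2, C3 and C8; at them O9-Si4 forms, O1-Si4 breaks, C3-C2 and C8-O1 rise to double bonds, and O9-C3 and C2-C8 drop to single bonds. At the transition state the labelled atoms bear about as much charge, signs aside, as at the reactant end of the path. Take 100 steps computed alike whose labelled atoms bear about as much charge, signs aside, at the transition state: acetonitrile in the conductor-like model lowers the barrier in 54 of them, leaves it about the same in 33 and raises it in 13; this step is among the 33 with about the same barrier; in SMD acetonitrile leaves this step's barrier about the same.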